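`CC(=O)O[C:8]([CH-:5][N+:9](C)=[CH2:3])=[C:4](C)[CH3:7]`

A: Start with the groups on the atoms as drawn. C8 carries an acetoxy group through its oxygen and is double-bonded to C4. C4 carries two methyl groups, and one of them is C7, with H7 among its hydrogens.

B: And on the other side of C8?

A: C5, a carbon with one hydrogen and a formal negative charge. It is joined to N9, which carries a formal positive charge, a methyl group of its own and a double bond to the methylene carbon C3.

B: So the two formal charges sit on neighbouring atoms, C5 and N9. What does the step look like as drawn?

A: It runs `CC(=O)O[C:8]([CH-:5][N+:9](C)=[CH2:3])=[C:4](C)[CH3:7]>>CC(=O)O/[C:8](=[CH:5]/[N:9](C)[CH3:3])[C:4](C)=[CH2:7]`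

B: Name it.

A: As drawn, from left to right, this step is a [1,6] shift of hydrogen from a methyl group, cis to the dipole on the far carbon of the vinyl group, to the methylene end of a vinyl azomethine ylide, giving an N-methyl-1-aminodiene.

B: Which bonds change in the drawing?

A: H7-C3 forms and H7-C7 breaks. The same hydrogen is involved in both. Around them, C7-C4 rises to a double bond, C8-C5 rises to a double bond, C4-C8 drops to a single bond and N9-C3 drops to a single bond. C3 becomes the second methyl group on N9, and C7 becomes a methylene carbon on C4. The right-hand side has no formal charges on C5 and N9, and the acetoxy group stays on C8.

B: Give me the conventions, then take me along the path.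

A: The level is B3LYP-D3(BJ)/def2-SVP in the gas phase, the energies are given in electronic energy and a barrier is counted from the minimum at the reactant end of the path, unless something else is named. Charges are IAO charges and bond orders are Wiberg bond orders in the IAO basis. Now look at H7-C3 and H7-C7. At 26% of the stretch of the path in which the bonds change, the electronic energy at B3LYP-D3(BJ)/def2-SVP in the gas phase is 3.2 kcal/mol above the minimum at the reactant end of the path, with H7-C3 at 1.81 Å (bond order 0.14), H7-C7 at 1.15 Å (0.80).

B: Where does the transition state lie?

A: The transition state is reached at 49% of the stretch of the path in which the bonds change.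

B: How high is it?

A: The climb comes out as a 5.1 kcal/mol barrier above the minimum at the reactant end of the path, in electronic energy at B3LYP-D3(BJ)/def2-SVP in the gas phase. Beside it stands an 8.7 kcal/mol barrier above the minimum at the reactant end of the path, in electronic energy at ωB97M-V/def2-TZVP//B3LYP-D3(BJ)/def2-SVP in the gas phase.

B: Is that transition state early or late?

A: Early or late is judged here by the bond orders: on average the two forming and breaking bonds have come 37% of their way at the transition state (early under 40%, late over 60%), which makes it early; the place on the way, in per cent of the stretch, is a second measure.

B: And H7-C3 and H7-C7 on the far side of the transition state?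

A: At 97% of the stretch of the path in which the bonds change, the electronic energy at B3LYP-D3(BJ)/def2-SVP in the gas phase is 13.5 kcal/mol below the minimum at the reactant end of the path, with H7-C3 at 1.11 Å (bond order 0.88), H7-C7 at 1.95 Å (0.06). The path goes on beyond the point at 97% of that stretch: the energy there is still 5.5 kcal/mol above the minimum at the product end of the path. The step has a reaction energy that comes to -19.0 kcal/mol between the minima at the two ends of the path, in electronic energy at B3LYP-D3(BJ)/def2-SVP in the gas phase.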